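A: Start with what is drawn. The reactant `CNC(=O)[C@@H:8]([CH2:5][CH:9]=[CH2:1])[CH:2]=[CH2:3]` carries three groups on C8: the methylamide carbonyl, a vinyl group made of C2 and C3, and an allyl chain running through C5 and C9 to C1. Both alkenes end in a methylene group.

B: Which bonds have to change?

A: C5-C8 breaks and C1-C3 forms. C8-C2 rises to a double bond, and C9-C5 rises to a double bond. C1-C9 drops to a single bond, and C2-C3 drops to a single bond. The product is `CNC(=O)/[CH:8]=[CH:2]/[CH2:3][CH2:1][CH:9]=[CH2:5]`, whose new double bond stands next to the amide carbonyl. At the saddle point the reacting atoms form a ring of six atoms, a boat, with the amide carbonyl s-trans to the developing C8-C2 double bond.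

B: What would one say of the climb from the structures alone?

A: The forecaster reasoned that the amide carbonyl on C8 would spread the density developing there and so ease the climb relative to the unsubstituted parent. It expected the boat to cost extra against a chair. For the reaction energy, the forecaster argued that an internal, conjugated alkene should be the more stable arrangement, so the step should run downhill.

B: State the convention, then the energy.

A: Agreed: what follows is electronic energy at ωB97M-V/def2-TZVP on geometries from B3LYP-D3(BJ)/def2-SVP in the gas phase wherever nothing else is named, with each barrier counted from the reactant at its lowest located minimum. For this saddle point the calculation finds a 46.7 kcal/mol barrier in electronic energy above the reactant at its lowest located minimum at ωB97M-V/def2-TZVP//B3LYP-D3(BJ)/def2-SVP in the gas phase. The blind forecast of 38.0 kcal/mol for the barrier in electronic energy above the reactant at its lowest located minimum at ωB97M-V/def2-TZVP//B3LYP-D3(BJ)/def2-SVP in the gas phase was 8.7 kcal/mol too low.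

B: And the two sides of the step?

A: Between them lies a -0.9 kcal/mol reaction energy in electronic energy between the separate, relaxed molecules of the two sides at ωB97M-V/def2-TZVP//B3LYP-D3(BJ)/def2-SVP in the gas phase. On that balance, the blind forecast of -7.0 kcal/mol for the reaction energy in electronic energy between the separate, relaxed molecules of the two sides at ωB97M-V/def2-TZVP//B3LYP-D3(BJ)/def2-SVP in the gas phase was 6.1 kcal/mol too low.

B: Now change the kind of energy.

A: As a start, going from electronic energy to electronic energy with zero-point energy at B3LYP-D3(BJ)/def2-SVP in the gas phase lowers the barrier, counted from the reactant at its lowest located minimum, by 1.5 kcal/mol. Next, going from electronic energy to enthalpy at B3LYP-D3(BJ)/def2-SVP in the gas phase lowers the barrier, counted from the reactant at its lowest located minimum, by 1.8 kcal/mol. With the thermal terms complete we have a 45.9 kcal/mol barrier in free energy (harmonic, 1 atm) above the reactant at its lowest located minimum at ωB97M-V/def2-TZVP//B3LYP-D3(BJ)/def2-SVP in the gas phase.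

B: What does the treatment of low modes after Grimme do?

A: It places each vibration's entropy between that of a harmonic oscillator and that of a free rotor, closer to the rotor the softer the vibration, while zero-point energy and enthalpy stay harmonic. Treated that way, the result is a 45.8 kcal/mol barrier in free energy (low modes after Grimme, 1 atm) above the reactant at its lowest located minimum at ωB97M-V/def2-TZVP//B3LYP-D3(BJ)/def2-SVP in the gas phase. With the other standard state it is a 45.8 kcal/mol barrier in free energy (low modes after Grimme, 1 M) above the reactant at its lowest located minimum at ωB97M-V/def2-TZVP//B3LYP-D3(BJ)/def2-SVP in the gas phase.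

B: And other levels on the same geometries?

A: Side by side: keeping the structures of the saddle point and of the minima on both sides as B3LYP-D3(BJ)/def2-SVP gave them, the barrier in electronic energy above the reactant at its lowest located minimum in the gas phase is 39.2 kcal/mol at B3LYP-D3(BJ)/def2-SVP, 45.6 kcal/mol at M06-2X/6-31G(d), 46.2 kcal/mol at ωB97X-D/6-311+G(d,p) and 46.7 kcal/mol at ωB97M-V/def2-TZVP.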